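`O=C(C(F)(F)F)[C@@H:2]1[CH:6]=[CH:9][CH2:3][O:5][S@:1]1=O>>O=C(C(F)(F)F)/[CH:2]=[CH:6]/[CH:9]=[CH2:3].O=[S:1]=[O:5]`

`COC[C@@H:2]1[CH:6]=[CH:9][CH2:3][O:5][S@:1]1=O>>COC/[CH:2]=[CH:6]/[CH:9]=[CH2:3].O=[S:1]=[O:5]`

Read from left to right, both reactions drawn here are of one class: each is a retro-hetero-Diels-Alder loss of sulfur dioxide from a sultine to a diene.

What stays the same in both reactions is the ring. The trifluoroacetyl member and the methoxymethyl member each start from a six-membered ring of S1, C2, C6, C9, C3 and O5, with a carbon-carbon double bond between C6 and C9 and one further oxygen double-bonded to S1. Two ring bonds break in each reaction: C2-S1 and C3-O5. No bond forms between atoms that were apart. The bonds that remain are redrawn: C2-C6 rises to a double bond, C9-C3 rises to a double bond, O5-S1 rises to a double bond, and C6-C9 drops to a single bond. The one thing changed is the group on C2. In the trifluoroacetyl member, C2 carries a trifluoroacetyl group, a carbonyl bearing a trifluoromethyl group. In the methoxymethyl member, C2 carries a methoxymethyl group, a methylene bearing a methoxy oxygen. Either group sits outside the ring, directly on an atom that loses a bond. The products are sulfur dioxide, which holds S1 and O5, and an open-chain diene running C2, C6, C9, C3. The diene keeps the group on C2, has a trans double bond there, and ends in a methylene at C3.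

The level B3LYP-D3(BJ)/def2-SVP and the gas phase apply to every barrier here; either member's barrier starts from the reactant at its lowest located minimum; a gap is called only where it is larger than 1.0 kcal/mol; both kinds of energy are computed on one set of geometries, optimised at B3LYP-D3(BJ)/def2-SVP, with the harmonic frequencies from there; 298.15 K and 1 atm, ideal gas, are the conditions of the free energies.

In electronic energy, the trifluoroacetyl member has a barrier of 14.1 kcal/mol and the methoxymethyl member one of 20.7 kcal/mol: the two lie 6.6 kcal/mol apart, and the trifluoroacetyl member has the lower barrier.

In free energy one finds a barrier of 12.7 kcal/mol for the trifluoroacetyl member and of 18.4 kcal/mol for the methoxymethyl member: the two lie 5.7 kcal/mol apart, and the trifluoroacetyl member has the lower barrier.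

The trifluoroacetyl member's barrier moves by -1.4 kcal/mol from electronic energy to free energy, the methoxymethyl member's by -2.3 kcal/mol; taken as the methoxymethyl member's barrier less the trifluoroacetyl member's, the gap is +6.6 kcal/mol in electronic energy and +5.7 kcal/mol in free energy, a move of 0.9 kcal/mol.

Across 240 counted pairs of 221 reactions in this class, by size, the median move is 2.0 kcal/mol for a barrier and 0.3 kcal/mol for a gap, and eight gaps of ten move by 0.6 kcal/mol or less; of the 117 pairs whose gap is called in electronic energy, the order in free energy is the same in 109, the reverse in none and too close to call in 8; the count takes in this pair too.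

Where a further pair of the class comes in, what the gap is in electronic energy serves as the estimate in free energy, and eight of ten stay within 0.6 kcal/mol of that; a barrier by itself moves by 2.0 kcal/mol in the median, at least twice as far as a gap (0.3 kcal/mol); what is counted is what the change of the kind of energy does to a pair's gap, not the error of the harmonic treatment.

For this pair the gap's move is 0.9 kcal/mol: beyond the 0.6 kcal/mol that covers eight cases of ten; the order of the two holds, with the trifluoroacetyl member the lower in electronic energy as in free energy.

How often such an estimate holds was counted on some computed cases of the class; for further cases it may hold less often.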